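As drawn, the step reads `c1(ccc(cc1)-c1c(-c2[c:1]c(N(C(=O)c3ccccc3)C[CH:4]=[CH2:5])ncc2)sc(CC)n1)F>>C1N(C(c2ccccc2)=O)c2nccc(-c3sc(nc3-c3ccc(cc3)F)CC)[c:1]2[C@H:4]1[CH2:5]`. C1 is the radical carbon of the pyridine ring. One ring neighbour of C1 carries the thiazole ring, which bears the ethyl and fluorophenyl groups. The other ring neighbour carries the amide nitrogen, and that nitrogen also bears the benzoyl group and the allyl group. C4 is the inner alkene carbon of the allyl group, and C5 is its terminal methylene carbon.

The step is an attack of an aryl radical on an allyl group that closes a five-membered ring. One new bond is drawn, C4-C1, and no bond breaks. The new ring runs through C1, the ring carbon bearing the amide nitrogen, that nitrogen, the methylene carbon of the allyl group and C4. C5-C4 becomes single. In the product, C5 is the radical carbon, a methylene group attached to the new ring at C4.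

Two questions of geometry arise at the saddle point. How far apart are C4 and C1 there? And how long is the alkene bond in that structure? The forming bond has a C4-C1 separation of 2.33 Å in the transition state, to be read beside C4-C1 at 1.52 Å at the end of the path. For the alkene bond, the optimised structures have C5-C4 measuring 1.32 Å at the reactant end of the path, C5-C4 at 1.34 Å at the saddle point and C5-C4 at 1.49 Å at the path's product end.

How high is the barrier, and where does the step come out? For the energies, numbers mean gas-phase free energy (Grimme's treatment of low modes, 298 K, 1 atm), measured from the reactant-side minimum. The source of energies and coordinates is OrbMol v2 (a neural network potential). The ring closure has a 3.1 kcal/mol barrier. For the step as a whole, the computation yields a reaction energy of -34.2 kcal/mol, between the minima at either end. The barrier is that of one starting conformer. The potential was trained to match ωB97M-V in def2-TZVPD.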